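Bonds to make in `O=[C:1]=[C:3](Cl)Cl.CC(C)(Cl)[C:4]#[CH:8]>>CC(C)(Cl)[C:4]1=[CH:8][C:3](Cl)(Cl)[C:1]1=O`: C3-C8 and C1-C4. Read off the drawing, C1 is the ketene carbon that carries the oxygen, C3 is the carbon with the two chlorines, C8 is the alkyne end with its hydrogen, and C4 is the inner alkyne carbon, attached to the carbon that holds the chlorine and the two methyl groups. Nothing is drawn as breaking outright: C3-C1 drops to a single bond, and C4-C8 goes from a triple bond to a double bond. C1, C3, C8 and C4 end up in a four-membered ring, with C1 keeping its oxygen and C3 keeping both chlorines. The step drawn here, read from left to right, is a [2+2] cycloaddition of a ketene with an alkyne to a cyclobutenone.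

The saddle point and the minima on both sides were optimised at B3LYP-D3(BJ)/def2-SVP, and every other level here is a single point on those geometries. What stays open: how high does the saddle point stand above the separated molecules at each level? How far apart do the levels put that barrier? And what reaction energy does each level give for making C3-C8 and C1-C4?

Here the level is B3LYP-D3(BJ)/def2-SVP in the gas phase, energies are told in electronic energy and a barrier is measured from the separated molecules, save where something else is named. The calculation puts the saddle point at a barrier of 11.0 kcal/mol above the separated molecules, in electronic energy at B3LYP-D3(BJ)/def2-SVP in the gas phase. The next single point, same functional with another basis set, has a barrier of 15.0 kcal/mol above the separated molecules, in electronic energy at B3LYP-D3(BJ)/def2-TZVP//B3LYP-D3(BJ)/def2-SVP in the gas phase. A different functional comes next, with a barrier of 15.1 kcal/mol above the separated molecules, in electronic energy at ωB97X-D/def2-SVP//B3LYP-D3(BJ)/def2-SVP in the gas phase. Its partner single point gives a barrier of 18.7 kcal/mol above the separated molecules, in electronic energy at ωB97X-D/def2-TZVP//B3LYP-D3(BJ)/def2-SVP in the gas phase. The remaining single point, from a third functional, has a barrier of 16.0 kcal/mol above the separated molecules, in electronic energy at M06-2X/6-311+G(d,p)//B3LYP-D3(BJ)/def2-SVP in the gas phase.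

Now the reaction energies, in the same order. The step carries a -60.3 kcal/mol reaction energy between the separate, relaxed molecules of the two sides, in electronic energy at B3LYP-D3(BJ)/def2-SVP in the gas phase. The next entry in my list assigns it a -53.2 kcal/mol reaction energy between the separate, relaxed molecules of the two sides, in electronic energy at B3LYP-D3(BJ)/def2-TZVP//B3LYP-D3(BJ)/def2-SVP in the gas phase. Moving to the second functional, the step shows a -65.5 kcal/mol reaction energy between the separate, relaxed molecules of the two sides, in electronic energy at ωB97X-D/def2-SVP//B3LYP-D3(BJ)/def2-SVP in the gas phase. Its partner single point has a -58.3 kcal/mol reaction energy between the separate, relaxed molecules of the two sides, in electronic energy at ωB97X-D/def2-TZVP//B3LYP-D3(BJ)/def2-SVP in the gas phase. The closing entry has a -58.1 kcal/mol reaction energy between the separate, relaxed molecules of the two sides, in electronic energy at M06-2X/6-311+G(d,p)//B3LYP-D3(BJ)/def2-SVP in the gas phase.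

Now the shifts against the geometry's own level, again in the order used above, for the barrier alone. Taking the single points in turn, from B3LYP-D3(BJ)/def2-SVP to B3LYP-D3(BJ)/def2-TZVP//B3LYP-D3(BJ)/def2-SVP the barrier, counted from the separated molecules, rises by 4.0 kcal/mol; both barriers are in electronic energy in the gas phase. Next, from B3LYP-D3(BJ)/def2-SVP to ωB97X-D/def2-SVP//B3LYP-D3(BJ)/def2-SVP the barrier, counted from the separated molecules, rises by 4.1 kcal/mol; both barriers are in electronic energy in the gas phase. For its partner single point, from B3LYP-D3(BJ)/def2-SVP to ωB97X-D/def2-TZVP//B3LYP-D3(BJ)/def2-SVP the barrier, counted from the separated molecules, rises by 7.7 kcal/mol; both barriers are in electronic energy in the gas phase. And for the third functional, from B3LYP-D3(BJ)/def2-SVP to M06-2X/6-311+G(d,p)//B3LYP-D3(BJ)/def2-SVP the barrier, counted from the separated molecules, rises by 5.0 kcal/mol; both barriers are in electronic energy in the gas phase.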